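`CO[C:5](=O)[C@@:7]1(C)[CH:3]=[CH:6][C:2](c2cc(F)cc(F)c2)=[CH:8]1>>CO[C:5](=O)[C@H:8]1[C:7](C)=[CH:3][CH:6]=[C:2]1c1cc(F)cc(F)c1`

`CO[C:5](=O)[C@@:7]1(C)[CH:3]=[CH:6][C:2](C2CC2)=[CH:8]1>>CO[C:5](=O)[C@H:8]1[C:7](C)=[CH:3][CH:6]=[C:2]1C1CC1`

The two reactions shown share their class: either one, taken from left to right as drawn, is a [1,5]-sigmatropic shift of an acyl group around a cyclopentadiene ring.

The 3,5-difluorophenyl member and the cyclopropyl member share a five-membered carbon ring that carries a methyl group and a methyl ester group on both sides of the arrow. On the left-hand side of each reaction, the ring atom C7 is quaternary: it bears the methyl group and the ester carbon C5, and its ring neighbours are C3 and C8. C8 carries a hydrogen atom and is a doubly bonded ring carbon. On the right-hand side, C8 is the saturated ring carbon, with the ester carbon C5 and the hydrogen atom on it, and C7 is a doubly bonded ring carbon with the methyl group on it. In both reactions the new bond is C5-C8, and the bond that is lost is C5-C7. C7-C3 and C2-C6 rise to double bonds; C8-C2 and C6-C3 drop to single bonds. The one group that is changed is the substituent on C2: a 3,5-difluorophenyl group in the 3,5-difluorophenyl member, a cyclopropyl group in the cyclopropyl member. It stands on C2 on each side. C2 is an atom whose two ring bonds change order, and it is the direct neighbour of C8, the atom that carries C5 on the right-hand side. C8 separates C2 from C7, the atom that carries C5 on the left-hand side.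

The reaction energies compared are electronic ones, from the single level B3LYP-D3(BJ)/def2-SVP; a reaction energy is, for both members, the difference between the reactant and the product, each at its lowest located minimum, left-hand side subtracted from right-hand side; in the solvent model no structure is relaxed again: reactants and products stand as optimised in the gas phase; two reaction energies within 1.0 kcal/mol of each other are too close to call; otherwise the more negative one is named as the lower.

For the reaction energy in the gas phase the calculation returns -6.8 kcal/mol for the 3,5-difluorophenyl member and -5.5 kcal/mol for the cyclopropyl member; the 3,5-difluorophenyl member's reaction energy is the lower of the two, by 1.3 kcal/mol.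

The reaction energies in a conductor-like polarizable continuum model of toluene are -7.0 kcal/mol (the 3,5-difluorophenyl member) and -5.6 kcal/mol (the cyclopropyl member); the difference comes to 1.4 kcal/mol, and the lower value belongs to the 3,5-difluorophenyl member.

The cyclopropyl member's reaction energy less the 3,5-difluorophenyl member's equals the energy of an exchange on paper, in which the cyclopropyl member's reaction runs forwards and the 3,5-difluorophenyl member's backwards.

Between the gas phase and the conductor-like model of toluene the shifts in reaction energy are -0.2 kcal/mol for the 3,5-difluorophenyl member, -0.1 kcal/mol for the cyclopropyl member; the difference reads +1.3 kcal/mol in the gas phase and +1.4 kcal/mol in the conductor-like model of toluene and so changes by 0.1 kcal/mol.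

For 126 pairs from 121 reactions of the class, this change of medium shifts a reaction energy by 0.2 kcal/mol and the difference within a pair by 0.1 kcal/mol, median sizes; in eight pairs out of ten the difference changes by at most 0.3 kcal/mol; ranking is possible in the gas phase for 60 pairs: in the conductor-like model of toluene the ranking comes out the same in 56, opposite in none, too close to call in 4; that count includes this pair.

Looking ahead to the next pair of this class, the difference in the gas phase is kept as the estimate in the conductor-like model of toluene, with 0.3 kcal/mol either way covering eight cases out of ten; of the 60 ranked pairs the ranking survives in 56; for a single reaction energy the median shift is 0.2 kcal/mol, two times the difference's 0.1 kcal/mol or more; the accuracy of the continuum model is not what these counts test.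

This pair's own difference changes by 0.1 kcal/mol between the two settings, within the rule's 0.3 kcal/mol; in the gas phase as in the conductor-like model of toluene, the lower reaction energy belongs to the 3,5-difluorophenyl member.

How often such an estimate holds was counted on some computed cases of the class; for further cases it may hold less often.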